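Question: for the rearrangement `C=[C:7](N)[N+:1]([O-:4])=[C:3](C)C>>C=[C:7](N)[C:3](C)(C)[N:1]=[O:4]`, follow the path from reactant to product and say where the transition state lies, how high the barrier is, and how the two main bond changes relate to each other.

Start at the reactant end, with `C=[C:7](N)[N+:1]([O-:4])=[C:3](C)C` as drawn. N1 carries a formal positive charge and has three neighbours: the oxygen O4, which carries the formal negative charge, the carbon C3, to which it is doubly bonded and which bears two methyl groups, and the carbon C7. C7 in turn bears an amino group and a terminal methylene group. In the product `C=[C:7](N)[C:3](C)(C)[N:1]=[O:4]` the carbon C7 has left the nitrogen and sits on C3. So C3-C7 forms and C7-N1 breaks. In the drawn structures C3-N1 drops to a single bond and N1-O4 rises to a double bond, and both formal charges are gone. The migrating carbon moves between two atoms that are bonded to each other, so C7, N1 and C3 make up a three-membered ring at the transition state, while O4 stands outside that ring.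

Three things are open. Where on the path does the transition state lie? How high is it? Do the two bonds at C7 change in one stage or in several?

Two conventions are needed for the answer. For the bonds, by bond order is meant the Wiberg bond order in the IAO basis, by charge the IAO charge. For the heights, energies are given in electronic energy at B3LYP-D3(BJ)/def2-SVP in the gas phase, unless something else is named, and a barrier is counted from the minimum at the reactant end of the path.

Look at C7 and its two partners at the start of the stretch that matters. In the calculation, 1% into the stretch of the path in which the bonds change, the electronic energy at B3LYP-D3(BJ)/def2-SVP in the gas phase stands at 37.3 kcal/mol above the minimum at the reactant end of the path; C3-C7 is 2.24 Å long (bond order 0.05), C7-N1 is 1.51 Å long (0.88).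

The next thing to look for is the top of the profile. According to the computed path, the transition state lies at 41% of the stretch of the path in which the bonds change, and judged by how far the bond changes have come, the transition state is early. As for the height, the saddle point corresponds to a barrier of 51.0 kcal/mol in electronic energy above the minimum at the reactant end of the path at B3LYP-D3(BJ)/def2-SVP in the gas phase. A single-point energy on the same geometry gives a barrier of 49.9 kcal/mol in electronic energy above the minimum at the reactant end of the path at ωB97M-V/def2-TZVP//B3LYP-D3(BJ)/def2-SVP in the gas phase.

Now the relation between the two bonds at C7. At the top, C7-N1 and C3-C7 are about equally far along at the transition state. Each bond also has its own midpoint: C7-N1 is half changed at 46% of the stretch of the path in which the bonds change, and C3-C7 is half changed at 50% of that stretch. On the number of stages, along the path the bonds change in one stage.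

What remains is the product end, where the same two distances at C7 are the ones to read. There, 96% into the stretch of the path in which the bonds change, the electronic energy at B3LYP-D3(BJ)/def2-SVP in the gas phase stands at 19.8 kcal/mol above the minimum at the reactant end of the path; C3-C7 is 1.60 Å long (bond order 0.90), C7-N1 is 2.14 Å long (0.09).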